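The question is which bonds change in `CCOC(=O)[CH2:4][c:5]1[n:7][o:1][c:9](=O)[o:3]1>>CCOC(=O)[CH2:4][N:7]=[C:5]=[O:3].O=[C:9]=[O:1]` and how high the barrier of this step stands.

In the reactant `CCOC(=O)[CH2:4][c:5]1[n:7][o:1][c:9](=O)[o:3]1`, C5 carries a methylene carbon, C4, and C4 in turn holds the ethyl ester group. The ester group therefore stands one atom away from C5. The ring has five members, running C5, N7, O1, C9, O3 and closing from O3 back to C5. C5 has N7 and O3 as its ring neighbours and the chain as its one substituent. N7 has C5 and O1 as neighbours and carries no substituent. C9 lies between O1 and O3 and carries an exocyclic carbonyl oxygen, which takes part in no change of bond. The step drawn here, read from left to right, is a loss of carbon dioxide from a dioxazolone to an isocyanate (the Lossen type).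

One bond forms and three break. C4-C5 breaks and C4-N7 forms: C4, with its ester group, passes from C5 to N7. N7-O1 breaks, which opens the ring between nitrogen and oxygen. C9-O3 breaks as well, at a second point of the ring, and the ring is gone. C5-O3 rises to a double bond, and O1-C9 rises to a double bond. In the isocyanate `CCOC(=O)[CH2:4][N:7]=[C:5]=[O:3]`, N7 now bears the methylene carbon and a double bond to C5, and C5 has O3 as its terminal oxygen. Carbon dioxide `O=[C:9]=[O:1]` is C9 with O1 and its carbonyl oxygen, each doubly bound.

Barriers from the reactant at its lowest located minimum, in electronic energy, in the gas phase, on geometries optimised at B3LYP-D3(BJ)/def2-SVP. The barrier of this step: 46.9 kcal/mol at M06-2X/def2-TZVP; 43.0 kcal/mol at ωB97M-V/def2-TZVP; the move, -3.9 kcal/mol. In its class, 132 steps computed alike, the same change comes to -4.2 kcal/mol in the median and to between -4.8 kcal/mol and -3.6 kcal/mol in eight of ten: this step lies inside that span. The barrier at M06-2X/def2-TZVP with the class's median added came within 0.6 kcal/mol of the barrier at ωB97M-V/def2-TZVP in eight of ten or more of these steps: allow for as much on a next step of the class. On this step itself 46.9 kcal/mol with the median added gives 42.7 kcal/mol, 0.3 kcal/mol from the 43.0 kcal/mol at ωB97M-V/def2-TZVP: within that allowance.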